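What sits on the reacting atoms? The reaction as drawn is `O=C(c1cccc([C:3]#[N+:7][S-:1])c1)C(F)(F)F.Br[C:4]#[CH:8]>>O=C(c1cccc(-[c:3]2[n:7][s:1][cH:8][c:4]2Br)c1)C(F)(F)F`. C3 carries an aryl ring with a trifluoroacetyl group in the meta position, and N7 links C3 to S1. On the alkyne, C4 carries the bromine and C8 carries a hydrogen. Which bonds must form? C3-C4 forms, and S1-C8 forms. The drawn product holds a five-membered ring, with the bromine on the carbon next to the aryl-bearing one.

The step drawn here, read from left to right, is a 1,3-dipolar cycloaddition of a nitrile sulfide to an alkyne.

How high should the climb be? The forecaster reasoned that the dipole would be eager to react, with a weak sulfur-nitrogen bond and a poorly stabilised negative charge on sulfur. The forecaster judged the remote trifluoroacetyl group to have a small effect on the barrier. The forecaster thought bromoacetylene relatively unpolarised, and it expected an ordinary orbital match. It concluded that the barrier would be that of an unactivated alkyne. And how much energy should come out? The forecaster argued that pi bonds would be traded for sigma bonds. It reasoned that the unstable charge separation would disappear, and it expected the new ring to gain aromatic stabilisation. The forecaster concluded that the reaction energy would be strongly negative.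

What exactly is being counted? Barriers are counted from the separated molecules; unless something else is named they are given in electronic energy, in the gas phase, at ωB97M-V/def2-TZVP//B3LYP-D3(BJ)/def2-SVP. For this saddle point the calculation gives a 10.4 kcal/mol barrier in electronic energy above the separated molecules at ωB97M-V/def2-TZVP//B3LYP-D3(BJ)/def2-SVP in the gas phase. The blind forecast of 16.0 kcal/mol for the barrier in electronic energy above the separated molecules at ωB97M-V/def2-TZVP//B3LYP-D3(BJ)/def2-SVP in the gas phase was 5.6 kcal/mol too high.

Does that figure depend on the method? On the geometries optimised at B3LYP-D3(BJ)/def2-SVP, the saddle point's and those of the minima on both sides, the barrier in electronic energy above the separated molecules in the gas phase comes to 6.8 kcal/mol at B3LYP-D3(BJ)/def2-SVP, 8.7 kcal/mol at B3LYP-D3(BJ)/def2-TZVP, 10.9 kcal/mol at ωB97X-D/def2-SVP and 10.4 kcal/mol at ωB97M-V/def2-TZVP. What does each change do alone? In electronic energy in the gas phase, the change from B3LYP-D3(BJ)/def2-SVP to B3LYP-D3(BJ)/def2-TZVP//B3LYP-D3(BJ)/def2-SVP raises the barrier, counted from the separated molecules, by 1.9 kcal/mol. In electronic energy in the gas phase, the change from B3LYP-D3(BJ)/def2-SVP to ωB97X-D/def2-SVP//B3LYP-D3(BJ)/def2-SVP raises the barrier, counted from the separated molecules, by 4.1 kcal/mol.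

Where does the step lead? The path ends with a reaction energy of -86.2 kcal/mol in electronic energy between the minima at the two ends of the path at ωB97M-V/def2-TZVP//B3LYP-D3(BJ)/def2-SVP in the gas phase. The path also has a reaction energy of -77.2 kcal/mol in electronic energy between the minima at the two ends of the path at B3LYP-D3(BJ)/def2-SVP in the gas phase. The two sides have a reaction energy of -92.7 kcal/mol in electronic energy between the separate, relaxed molecules of the two sides at ωB97M-V/def2-TZVP//B3LYP-D3(BJ)/def2-SVP in the gas phase. The blind forecast of -75.0 kcal/mol for the reaction energy in electronic energy between the separate, relaxed molecules of the two sides at ωB97M-V/def2-TZVP//B3LYP-D3(BJ)/def2-SVP in the gas phase was 17.7 kcal/mol too high.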